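`CC(C)[C:9](=[O:7])[C@:5](O)([O-:4])[CH:3]1CCC1`

Take nothing on trust; begin with the drawing. C5 carries a hydroxyl group, the oxide oxygen O4 and the cyclobutyl ring, attached through its ring carbon C3. Its neighbour C9 carries the isopropyl group and the carbonyl oxygen O7. The formal negative charge sits on O4, and C5 is the one stereocentre on the left. The reaction as drawn: `CC(C)[C:9](=[O:7])[C@:5](O)([O-:4])[CH:3]1CCC1>>CC(C)[C@@:9]([O-:7])([C:5](O)=[O:4])[CH:3]1CCC1`. As drawn, from left to right, this step is a 1,2-shift of a carbon group in the hydroxide adduct of an aliphatic 1,2-diketone, the migration step of the benzilic acid rearrangement.

Now compare the two sides atom by atom. The ring carbon C3 leaves C5 and binds C9: C3-C9 forms and C5-C3 breaks. O4-C5 rises to a double bond and C9-O7 drops to a single bond. The formal negative charge now sits on O7, and C9 is the one stereocentre on the right. C5 keeps its hydroxyl group and ends as the carbon of a carboxylic acid group; C9 keeps the isopropyl group. C5 and C9 stay bonded to each other, and no hydrogen moves. The four-membered ring is drawn whole on both sides.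

All of this is bookkeeping; the drawing is silent on the path. Any claim about these bonds needs its terms stated. The bond orders are of Wiberg's kind, in the IAO basis. The level is B3LYP-D3(BJ)/ma-def2-SVP (with p functions on hydrogen) in a conductor-like polarizable continuum model of water, the energies are given in electronic energy and a barrier is counted from the minimum at the reactant end of the path, unless something else is named; the geometries were optimised in that medium too.

Where do C3 and C9 stand at the opening point of the stretch? 2% of the way along the stretch of the path in which the bonds change, the electronic energy at B3LYP-D3(BJ)/ma-def2-SVP (with p functions on hydrogen) in a conductor-like polarizable continuum model of water lies 5.7 kcal/mol above the minimum at the reactant end of the path; C3-C9 measures 2.32 Å (bond order 0.04), C5-C3 measures 1.61 Å (0.85).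

Where does the transition state lie? The transition state comes at 42% of the stretch of the path in which the bonds change. And judged by the bonds? Early or late is judged here by the bond orders: on average the two forming and breaking bonds have come 48% of their way at the transition state (early under 40%, late over 60%), which makes it central; the place on the way, in per cent of the stretch, is a second measure.

How high does it stand? The calculation gives an 18.8 kcal/mol barrier at B3LYP-D3(BJ)/ma-def2-SVP (with p functions on hydrogen) in a conductor-like polarizable continuum model of water, in electronic energy, above the minimum at the reactant end of the path. Beside it stands a 21.8 kcal/mol barrier at ωB97M-V/def2-TZVP//B3LYP-D3(BJ)/ma-def2-SVP (with p functions on hydrogen) in a conductor-like polarizable continuum model of water, in electronic energy, above the minimum at the reactant end of the path.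

Do C3-C9 and C5-C3 change together, or one after the other? Along the path C3-C9 lags behind C5-C3. The path runs in one stage. At which points of the stretch does each bond reach its midpoint? C5-C3 reaches half of its change at 33% of the stretch of the path in which the bonds change, and C3-C9 reaches half of its change at 58% of that stretch. And at the transition state itself, which of the two bonds has come further? C5-C3 is further along than C3-C9 at the transition state.

What remains of C5-C3 at the closing point of the stretch? 97% of the way along the stretch of the path in which the bonds change, the electronic energy at B3LYP-D3(BJ)/ma-def2-SVP (with p functions on hydrogen) in a conductor-like polarizable continuum model of water lies 4.2 kcal/mol above the minimum at the reactant end of the path; C3-C9 measures 1.66 Å (bond order 0.84), C5-C3 measures 2.36 Å (0.04). The point at 97% of that stretch is not the path's end: its energy stands 8.6 kcal/mol above the minimum at the product end of the path. The step has a reaction energy of -4.4 kcal/mol at B3LYP-D3(BJ)/ma-def2-SVP (with p functions on hydrogen) in a conductor-like polarizable continuum model of water, in electronic energy, between the minima at the two ends of the path.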